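The forecaster could see the two drawn structures, the list of bonds that change, and the method that would be applied; it saw no energy, no distance and no bond order. The reactant `C[c:5]1[c:6](N)[n:4]o[c:9]1O` is a five-membered ring in which N4 and C9 are both attached to the ring oxygen. C9 carries a hydroxyl group, C6 an amino group and C5 a methyl group. In the product `C[C:5]1=[C:6](N)[N:4]2O[C:9]21O` the C9-N4 bond forms across the ring. N4, the oxygen and C9 then make up a three-membered ring, and C5, C6, N4 and C9 a four-membered one. No drawn bond breaks.

The forecaster reasoned that the closure gives up the delocalized pi system of the ring and pays for two small rings at once. It reasoned that the amino and hydroxyl groups would stabilize the reactant more than the product, and that the methyl group would be a spectator. The product was therefore expected to lie high above the reactant. The forecaster inferred that the cost would build up continuously along the path, so the transition state should look like the product. The forming bond was expected to be already fairly short there, though still stretched against the final single bond. For the barrier the forecaster assumed the range that it thought typical of conversions of this kind.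

Now the calculation. According to it, the path has a single stage, and the saddle point has a single imaginary frequency of 627i cm-1. On geometry, the calculation gives a C9-N4 distance of 1.82 Å at the transition state, to be set beside a C9-N4 distance of 1.45 Å at the product end of the path. A word on definitions comes next: the bond orders are of Wiberg's kind, in the IAO basis and the charges are IAO charges, at B3LYP-D3(BJ)/def2-SVP. In these terms C9-N4 has made 40% of its change in bond order at the transition state. Around the ring, the calculation gives a bond order of 0.99 for C9-C5, a bond order of 1.51 for C6-C5 and a bond order of 1.07 for C6-N4. The charges at the two joining atoms are given as 0.39 e on C9 at the reactant end of the path and -0.23 e on N4. At the saddle point they are 0.56 e on C9 at the transition state and -0.34 e on N4.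

For the energies a convention is needed: unless something else is named, an energy here is an electronic energy at ωB97M-V/def2-TZVP on geometries from B3LYP-D3(BJ)/def2-SVP in the gas phase, and a barrier is counted from the minimum at the reactant end of the path. The calculation gives a reaction energy of 61.5 kcal/mol in electronic energy between the minima at the two ends of the path at ωB97M-V/def2-TZVP//B3LYP-D3(BJ)/def2-SVP in the gas phase. As for the height of the saddle point, the same saddle point gives a barrier in electronic energy above the minimum at the reactant end of the path in the gas phase of 77.9 kcal/mol at B3LYP-D3(BJ)/def2-SVP, 76.7 kcal/mol at M06-2X/def2-TZVP and 75.2 kcal/mol at ωB97M-V/def2-TZVP.

The verdicts can then be taken item by item. On the length of the forming bond, the blind forecast of 1.80 Å for C9-N4 at the transition state came out 0.02 Å too short, which counts as a hit. On the position of the saddle point along the path, the blind forecast that the transition state would be late does not hold: this is a central transition state. On the energy, the blind forecast of 58.0 kcal/mol for the barrier in electronic energy above the minimum at the reactant end of the path at ωB97M-V/def2-TZVP//B3LYP-D3(BJ)/def2-SVP in the gas phase came out 17.2 kcal/mol too low.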